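`CC(C)[C+]([CH:5]=[CH2:3])[CH:8]=[CH2:7]>>CC(C)C1=[CH:8][CH2:7][CH2:3][CH+:5]1`

`Fc1ccc([C+]([CH:5]=[CH2:3])[CH:8]=[CH2:7])cc1>>Fc1ccc(C2=[CH:8][CH2:7][CH2:3][CH+:5]2)cc1`

The two reactions drawn here belong to one class: read from left to right, each is a 4 pi electrocyclic ring closure of a pentadienyl cation.

The working part is the same in the isopropyl member and the 4-fluorophenyl member: a chain of five carbons running C3, C5, a central carbon, C8, C7, with the plus charge drawn on the central carbon. Two vinyl arms hang from that carbon: C5 with its end carbon C3, and C8 with its end carbon C7. In both members the two chain ends join: C3-C7 forms and closes the ring. C3-C5 drops to a single bond, and C8-C7 drops to a single bond. The double bond of the product is drawn between C8 and the central carbon, and the plus charge is drawn on C5. No atom leaves, and no bond breaks.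

One group is changed, and it sits on the central carbon. The isopropyl member has an isopropyl group there, attached through its middle carbon. The 4-fluorophenyl member has a benzene ring there, attached through the ring carbon opposite the fluorine. The central carbon keeps its three neighbours. It stands next to C5 and C8, and two bonds away from C3 and C7. Each product is a five-membered carbon ring that holds one double bond and a plus charge, with the changed group on a ring carbon.

Either member's barrier starts from the reactant at its lowest located minimum; a gap is called only where it is larger than 1.0 kcal/mol; each structure is the one optimised at B3LYP-D3(BJ)/def2-SVP, whatever the level of its energy; all barriers here are electronic energies in the gas phase.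

At B3LYP-D3(BJ)/def2-SVP the calculation gives 9.0 kcal/mol for the isopropyl member and 14.9 kcal/mol for the 4-fluorophenyl member: the isopropyl member has the lower barrier, by 5.9 kcal/mol.

For the isopropyl member the barrier at B3LYP-D3(BJ)/def2-TZVP is 9.0 kcal/mol, for the 4-fluorophenyl member it is 15.0 kcal/mol; between the two lies a gap of 6.0 kcal/mol, the isopropyl member being the lower.

Going from B3LYP-D3(BJ)/def2-SVP to B3LYP-D3(BJ)/def2-TZVP, the barrier of the isopropyl member moves by 0.0 kcal/mol, that of the 4-fluorophenyl member by +0.1 kcal/mol; with its sign, as the 4-fluorophenyl member's barrier less the isopropyl member's, the gap reads +5.9 kcal/mol and then +6.0 kcal/mol: a move of 0.1 kcal/mol.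

Taking the counted pairs of the class together, 72 pairs of 38 reactions, a barrier's move has a median size of 0.2 kcal/mol, a gap's move one of 0.3 kcal/mol, and eight of ten gaps move by no more than 0.7 kcal/mol; of the 61 pairs whose gap is called at B3LYP-D3(BJ)/def2-SVP, the order at B3LYP-D3(BJ)/def2-TZVP is the same in 59, the reverse in none and too close to call in 2; this pair is among those counted.

Should a further pair of this class come up, the gap at B3LYP-D3(BJ)/def2-SVP stands for the gap at B3LYP-D3(BJ)/def2-TZVP, give or take 0.7 kcal/mol in eight cases of ten; a single barrier moves no further here than a gap: 0.2 kcal/mol in the median against 0.3 kcal/mol; how true either level is lies outside these numbers.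

Here the gap moves by 0.1 kcal/mol, which is within the allowance of 0.7 kcal/mol; the pair's order holds: the isopropyl member has the lower barrier at B3LYP-D3(BJ)/def2-SVP and at B3LYP-D3(BJ)/def2-TZVP.

How often such an estimate holds was counted on some computed cases of the class; for further cases it may hold less often.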